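`C[c:2]1[n:6][n:11][cH:7][n:3][n:5]1.C1CC1[CH:8]=[CH2:10]>>C[C@@:2]12[N:6]=[N:11][C@@H:7]([N:3]=[N:5]1)[CH2:10][C@H:8]2C1CC1`

`C[c:2]1[n:6][n:11][cH:7][n:3][n:5]1.O=C(C(F)(F)F)[CH:8]=[CH2:10]>>C[C@@:2]12[N:6]=[N:11][C@@H:7]([N:3]=[N:5]1)[CH2:10][C@H:8]2C(=O)C(F)(F)F`

The two reactions drawn here belong to one class: read from left to right, each is a Diels-Alder reaction of an azine with an alkene or allene.

Both the cyclopropyl member and the trifluoroacetyl member use the same azine: a six-membered ring of two carbons and four nitrogens, running C2, N6, N11, C7, N3, N5. C2 carries a methyl group and C7 carries a hydrogen. Each partner is a terminal alkene with its double bond between C8 and C10, and C10 is the bare methylene end. The two ring carbons, C2 and C7, lie opposite each other, and they are the atoms that take up the alkene. C2-C8 forms and C7-C10 forms in the same step, and nothing breaks as drawn. C8-C10 drops to a single bond. In the ring, C2-N5, C2-N6, N3-C7 and N11-C7 each drop to a single bond. N5-N3 rises to a double bond and N6-N11 rises to a double bond.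

The one group that differs stands on C8, directly on an atom that gains a bond. In the cyclopropyl member it is a three-membered carbon ring, joined to C8 through one of its carbons. In the trifluoroacetyl member it is a ketone carbonyl joined to C8 through its carbon, with a trifluoromethyl group on the other side of that carbonyl. Each product is a bicycle with C2 and C7 as bridgeheads, linked by three two-atom bridges: N6-N11, N5-N3 and C8-C10. The methyl group remains on C2, the hydrogen on C7 and the varied group on C8.

For either member a barrier is the height above the separated molecules; the geometries come from B3LYP-D3(BJ)/def2-SVP for both levels; no lower barrier is named where the two lie within 1.0 kcal/mol; the barriers are given in electronic energy, in the gas phase.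

At M06-2X/def2-TZVP, the cyclopropyl member has a barrier of 13.5 kcal/mol and the trifluoroacetyl member one of 14.5 kcal/mol; at 1.0 kcal/mol apart the two are too close to call.

The cyclopropyl member comes to a barrier of 14.2 kcal/mol at ωB97M-V/def2-TZVP, the trifluoroacetyl member to one of 15.3 kcal/mol: the two lie 1.1 kcal/mol apart, and the cyclopropyl member has the lower barrier.

The barriers move by +0.7 kcal/mol for the cyclopropyl member and by +0.8 kcal/mol for the trifluoroacetyl member between M06-2X/def2-TZVP and ωB97M-V/def2-TZVP; with its sign, as the trifluoroacetyl member's barrier less the cyclopropyl member's, the gap reads +1.0 kcal/mol and then +1.1 kcal/mol: a move of 0.1 kcal/mol.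

Taking the counted pairs of the class together, 319 pairs of 277 reactions, a barrier's move has a median size of 0.4 kcal/mol, a gap's move one of 0.2 kcal/mol, and eight of ten gaps move by no more than 0.5 kcal/mol; taken over the 208 pairs whose gap is called at M06-2X/def2-TZVP: the same order at ωB97M-V/def2-TZVP in 192, the other order in none, too close to call in 16; this pair is one of those counted.

Should a further pair of this class come up, what the gap is at M06-2X/def2-TZVP serves as the estimate at ωB97M-V/def2-TZVP, and eight of ten stay within 0.5 kcal/mol of that; against a gap's 0.2 kcal/mol, a barrier's own median move is 0.4 kcal/mol: twice as much or more; the 0.5 kcal/mol comes from the spread of the gaps' moves and says nothing of the error of either level.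

Worked on this pair: a move of 0.1 kcal/mol, within the allowance of 0.5 kcal/mol; too close to call at M06-2X/def2-TZVP, the pair's order is called at ωB97M-V/def2-TZVP: the cyclopropyl member has the lower barrier.

How often such an estimate holds was counted on some computed cases of the class; for further cases it may hold less often.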